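Drawn structures first: `C1NCCC(c2c(c(nc(c2)-c2c(O)cccc2OCC2CC2)N)[C:3]#[CH:4])C1.[N:1](=[N+:9]=[N-:8])c1ccc(OC)cc1>>c1c(-[n:1]2[n:9][n:8][cH:4][c:3]2-c2c(nc(-c3c(cccc3OCC3CC3)O)cc2C2CCNCC2)N)ccc(OC)c1`. In the substrate, C3 and C4 are the two triple-bonded carbons. C4 carries the terminal hydrogen, and C3 is bonded to the pyridine ring, between the ring carbon with the amino group and the ring carbon with the piperidine ring. The pyridine's other aryl substituent carries a hydroxy group and a cyclopropylmethoxy group at its two ortho positions. The anisyl azide has N1 on its aryl ring, N9 in the middle and N8 as the terminal nitrogen, with the methoxy group para to N1. New bonds: C4-N8 and C3-N1. The product carries a five-membered ring made of three nitrogens and two carbons. In it, the pyridine ring stands on C3 and the anisyl ring on N1, with the two ring atoms adjacent, and C4 keeps its hydrogen.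

In kind, the step is a cycloaddition of an azide to a terminal alkyne that gives the 1,5-triazole.

Two questions now: how large is the barrier, and how long are C4-N8 and C3-N1 in the transition structure? The forecaster saw the drawings, the bonds that change, the method and what was asked, and no number. The forecaster reasoned that both partners must distort. It judged the alkyne to be unactivated. The forecaster reasoned that the amino group and the para-methoxy group would leave neither partner much to gain from charge transfer. It expected the barrier to stay close to ordinary unactivated cases. The forecaster reasoned that the ortho amino and piperidinyl groups would force the pyridine ring to twist at some cost in energy. The forecaster argued that dispersion attraction would help at the transition state. It reasoned that electronic energy from separated molecules would carry no entropy penalty. The forecaster judged that these effects would partly cancel. For the lengths, the forecaster expected C4-N8 to be the shorter forming bond, since it pictured C4 and N8 as unhindered and accessible. It expected C3-N1 to be the longer one, since it saw that bond joining two substituted centres.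

Behind both energies and geometries stands a neural network potential named OrbMol v2. The potential aims to copy ωB97M-V with def2-TZVPD. A small network taught on related steps at the potential's target DFT level corrected both geometries and energies. For the energies, numbers mean gas-phase electronic energy, measured from the isolated molecules.

The calculation assigns this step a 13.7 kcal/mol barrier. The blind forecast of 19.0 kcal/mol for the barrier lies 5.3 kcal/mol over the calculated value. Overall, the step comes with a reaction energy of -70.1 kcal/mol between the isolated, relaxed molecules of the two sides. The barrier is that of one starting conformer.

As a yardstick for the geometry, the new ring has C4-N8 at 1.36 Å at the path's product end and C3-N1 measuring 1.37 Å at the path's end. On the bonding, the charges and the Wiberg bond orders come from GFN2-xTB. The saddle point shows C4-N8 with a bond order of 0.35 at the saddle and C3-N1 with a bond order of 0.21. The former alkyne unit appears there as C4-C3 with a bond order of 2.47. The azide chain has N1-N9 with a bond order of 1.43 and N9-N8 with a bond order of 2.03.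

Now the distances. The computed saddle point has C4-N8 at 2.04 Å. The forecast of 2.02 Å for C4-N8 is 0.02 Å shorter than the calculated value. Its other forming bond is C3-N1 measuring 2.22 Å in the transition structure. The forecast of 2.28 Å for C3-N1 is 0.06 Å longer than the calculated value.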